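`C[C:3](=[O:4])[SiH2:9]c1ccccc1F`

The structures as drawn put a methyl group on C3, and two hydrogens and a fluorinated phenyl ring on Si9: `C[C:3](=[O:4])[SiH2:9]c1ccccc1F>>C[C:3][O:4][SiH2:9]c1ccccc1F`. As drawn, from left to right, this step is a 1,2-shift of silicon from carbon to oxygen in an acylsilane. The fluorine stands on the ring carbon adjacent to the one bonded to Si9. In the acylsilane on the left, C3 is a carbonyl carbon with three neighbours: its methyl carbon, O4 through a double bond, and Si9 through a single bond. O4 is terminal there, bonded to C3 alone. The molecule on the right contains the same atoms in a new connection, with O4 standing between C3 and Si9, and it is an isomer of the acylsilane. Its C3 has two neighbours, the methyl carbon and O4, and bears no hydrogen: as drawn, it is a carbene carbon. Neither side carries a formal charge. Si9-O4 forms and Si9-C3 breaks: silicon passes from C3 to O4. C3-O4 drops to a single bond.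

Each reaction energy is taken between the reactant and the product, each at its lowest located minimum; the energies are electronic, in the gas phase; one set of geometries, optimised at B3LYP-D3(BJ)/def2-SVP, serves both levels. For this step the calculation gives a reaction energy of 27.0 kcal/mol at M06-2X/def2-TZVP and of 27.8 kcal/mol at ωB97M-V/def2-TZVP; that is a shift of +0.8 kcal/mol. Among the 105 steps counted for this class, shifts run from +0.3 kcal/mol to +0.8 kcal/mol in eight cases of ten, with a median of +0.6 kcal/mol; this step, one of those counted, lies at the upper end of that span. For a further step in this class, the class's rule gives its reaction energy at ωB97M-V/def2-TZVP as the one at M06-2X/def2-TZVP plus 0.6 kcal/mol; the margin is 0.3 kcal/mol, as far as that span reaches from the median; such a margin covers the move from one level to the other and says nothing of the error left at the second. For this step the rule yields 27.0 kcal/mol plus 0.6 kcal/mol, that is 27.6 kcal/mol; the calculation at ωB97M-V/def2-TZVP has 27.8 kcal/mol; the difference, 0.2 kcal/mol, is inside the margin.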